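The bonds to be made and broken can be read from the drawing: `c1ccc([C:3]#[N+:6][CH2-:8])cc1.FC[C:4]#[CH:2]>>FC[C:4]1=[CH:2][C:3](c2ccccc2)=[N:6][CH2:8]1`. The step drawn here, read from left to right, is a 1,3-dipolar cycloaddition of a nitrile ylide to an alkyne.

Two bonds have to be made, C3-C2 and C8-C4, and no bond breaks outright on the way to the product side. Two molecules stand on the left. One is the ylide, in which C3, N6 and C8 are linked in a row, with a phenyl ring on C3. C3 is joined to N6 by a triple bond, N6 carries the formal positive charge, and C8 is a methylene end with two hydrogens and the formal negative charge. The other molecule is a terminal alkyne: C2 bears one hydrogen and C4 bears a fluoromethyl group. One neutral molecule stands on the right, a five-membered ring with one nitrogen. The new C3-C2 bond joins the carbon with the phenyl ring to the carbon with the hydrogen. The new C8-C4 bond joins the methylene carbon to the carbon with the fluoromethyl group. C2-C4, a triple bond in the alkyne, is a double bond in the product. The triple bond of the ylide is also a double bond there, and the new C3-C2 bond links these two double bonds.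

One set of geometries, optimised at B3LYP-D3(BJ)/def2-SVP, serves both levels; each reaction energy is taken between the separate, relaxed molecules of the two sides; the energies are electronic, in the gas phase. For this step the calculation gives a reaction energy of -90.0 kcal/mol at B3LYP/def2-SVP and of -96.1 kcal/mol at B3LYP-D3(BJ)/def2-SVP: a shift of -6.1 kcal/mol. In this class, with 296 steps counted, the shift has a median of -7.3 kcal/mol, eight of ten from -9.4 kcal/mol to -5.8 kcal/mol; among those counted, this step lies inside that span. With a further step of this class in hand, the reaction energy at B3LYP-D3(BJ)/def2-SVP is estimated as the one at B3LYP/def2-SVP less 7.3 kcal/mol, give or take 2.1 kcal/mol, that span's farthest reach from its median; that margin is on the change of level alone. This step by the rule: -90.0 kcal/mol less 7.3 kcal/mol comes to -97.3 kcal/mol; at B3LYP-D3(BJ)/def2-SVP the calculation gives -96.1 kcal/mol; the difference, 1.2 kcal/mol, is inside the margin.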